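The step `CC(C)Cc1cc[c:2]([N:5]=[N+:3]=[N-:8])[n:4]c1>>CC(C)Cc1cc[c:2]2[n:5][n:3][n:8][n:4]2c1` makes one new bond, N4-N8, and breaks none. The remaining changes lie in bond orders: C2-N5, drawn single in the reactant, gains double-bond character, and N3-N8 also changes its order. In the reactant, C2 is a carbon of the six-membered pyridine ring, bonded to the ring nitrogen N4 and bearing the azide group through N5. The azide group is a chain of three nitrogens, N5, N3 and N8, with a formal positive charge on N3 and a formal negative charge on N8. N4 has two neighbours, both in the ring, and the terminal atom N8 is bonded to N3 alone. The path from N4 through C2, N5 and N3 to N8 counts five atoms, so a bond between its two ends closes a five-membered ring on the edge of the pyridine that carries C2 and N4. The product is this fused bicycle: a tetrazole ring of four nitrogens and one carbon, sharing C2 and N4 with the six-membered ring. As drawn, the product carries no formal charge, and N4 has three neighbours: C2, a ring carbon and N8. The six-membered ring keeps all its atoms, and the chain of three nitrogens becomes part of the new ring. Nothing leaves, nothing enters and no hydrogen moves, so the step is an isomerisation confined to C2, N4, N5, N3 and N8. The isobutyl group stands on the ring carbon two bonds from N4, and none of its bonds changes. What remains to be asked is how high the barrier to this closure is.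

No structure was relaxed in a solvent: each number there rests on single points at the gas-phase geometries and is set against the gas phase; energies are electronic, at B3LYP-D3(BJ)/def2-SVP, the barrier counted from the minimum at the reactant end of the path; 0.5 kcal/mol or less counts as about the same. The calculation finds a barrier of 20.5 kcal/mol in the gas phase for this closure. Acetonitrile lowers the barrier by 1.6 kcal/mol in the conductor-like model and lowers it by 2.4 kcal/mol in SMD. Toluene lowers the barrier by 0.8 kcal/mol in the conductor-like model and lowers it by 1.5 kcal/mol in SMD. Acetonitrile leaves the barrier 0.8 kcal/mol below where toluene leaves it, both in the conductor-like model. Charges are IAO charges. The labelled atoms are the ring carbon C2, the ring nitrogen N4 and the azide nitrogens N5, N3 and N8, and at them N4-N8 forms while C2-N5 and N3-N8 change their bond orders. Signs aside, the labelled atoms bear 0.37 e less charge at the transition state than at the reactant end of the path. Of every 100 steps computed alike whose labelled atoms bear over 0.10 e less charge, signs aside, at the transition state, acetonitrile in the conductor-like model lowers the barrier in 31, leaves it about the same in 36 and raises it in 33: this step is one of the 31 with the lower barrier; in SMD acetonitrile lowers this step's barrier.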